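In `CC[C@@:3]1(c2ccccc2OC)[CH2:9][C:2](=O)[O:7]1>>CC[C:3](c1ccccc1OC)=[CH2:9].O=[C:2]=[O:7]` four bonds change: C9-C2 and C3-O7 break, and C9-C3 and O7-C2 each rise to a double bond. The step drawn here, read from left to right, is a loss of carbon dioxide from a beta-lactone ([2+2] cycloreversion to an alkene). The reactant, `CC[C@@:3]1(c2ccccc2OC)[CH2:9][C:2](=O)[O:7]1`, is one molecule built on a four-membered ring of C3, C9, C2 and O7. Going round that ring, C3 is joined to C9, C9 to C2, C2 to O7, and O7 back to C3. The two bonds that break, C9-C2 and C3-O7, share no atom, and they divide the ring atoms into two pairs: C3 with C9, and C2 with O7. C3 is a quaternary stereocentre: beyond its two ring bonds it carries an ethyl group and a benzene ring with a methoxy group ortho to the point of attachment. C9 is a methylene group with two hydrogens and no other substituent. C2 is the carbonyl carbon of the lactone, with a doubly bonded oxygen outside the ring and single bonds to C9 and O7. O7 is the ring oxygen and carries nothing else. No hydrogen moves in this step, and the ethyl group and the methoxy-bearing benzene ring stay as drawn. The products are two separate molecules. In `[CH2:9]=[C:3](CC)c1ccccc1OC` the new C9-C3 double bond joins a methylene end to C3, which now bears the ethyl group and the benzene ring and is a stereocentre no more. In `O=[C:2]=[O:7]` C2 bears two double bonds, one to O7 and one to the former carbonyl oxygen. Gas phase, electronic energies, barriers from the reactant at its lowest located minimum; the geometries come from B3LYP-D3(BJ)/def2-SVP. From B3LYP/def2-SVP to B3LYP-D3(BJ)/def2-SVP this step's barrier goes from 32.7 kcal/mol to 31.2 kcal/mol: by -1.5 kcal/mol. Its class, 166 steps computed alike, has a median of -0.8 kcal/mol for that change, with eight of ten from -1.3 kcal/mol to -0.5 kcal/mol: this step lies under the lower end of that span. For a next step of this class computed alike: add the class's median to the barrier at B3LYP/def2-SVP and allow for 0.5 kcal/mol: so near the sum came to the barrier at B3LYP-D3(BJ)/def2-SVP in eight of ten or more of these steps. Held against this step: the sum, 31.9 kcal/mol, lies 0.7 kcal/mol from the barrier at B3LYP-D3(BJ)/def2-SVP, 31.2 kcal/mol: outside the allowance.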